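Same bonds on both sides of the step: nothing forms, nothing breaks, and start and end are drawn alike. My pair for today is `O1C[C@@H:2]2CN(c3ncc(cn3)C(F)(F)F)C[C@H:4](C1)[N:6]2[C:3](=[O:1])[c:7]1cnc(c[cH:5]1)Nc1scc(n1)-c1sc(nc1C)C`, case A, and `c12[CH2:10][N:9]([C:8](=[O:12])[CH2:14][Cl:11])[CH2:13]c1c(nn2C(=O)C)NC(c1ccccc1)=O`, case B. Each shows a turn around the bond from carbon to nitrogen in a tertiary amide. In both drawings a carbonyl carbon sits on a ring nitrogen that carries no hydrogen, and the other two neighbours of that nitrogen are ring carbons. The surroundings part ways after that. N6 of case A bridges a pair of six-membered rings, one holding an ether oxygen, the other a nitrogen bearing a pyrimidine ring, and C3 bears C7 of a pyridine ring. N9 of case B sits in a five-membered ring fused to a pyrazole, between the methylene carbons C10 and C13, and C8 bears a chloromethyl group. The neural network potential OrbMol v2 gave both energies and geometries. Case A goes first. At the outset C4 of case A stands on the side of O1, and at the finish C2 does, and at the top both groups on N6 of case A lean toward O1, one on each face of the carbonyl plane. The dihedral angle O1-C3-N6-C4 of case A reads 64° at the top, against about 5° at the outset and about 150° at the finish; the torsion O1-C3-N6-C2 of case A moves from about -150° through -64° at the top to about -5°. C3-N6 of case A goes from 1.37 Å at the outset to 1.43 Å at the top and to 1.37 Å at the finish, and the angle sum at N6 of case A goes from 356° at the outset to about 340° at the top and to 356° at the finish. C3-O1 of case A moves from 1.22 Å through 1.21 Å at the top to 1.22 Å; C3-C7 of case A moves from 1.49 Å through 1.48 Å at the top to 1.49 Å. C7-C3 of case A turns as well on the way: the twist about C7-C3 (zero when flat) of case A goes from about 45° at the outset to about 0° at the top and to about 45° at the finish. The potential approximates ωB97M-V in def2-TZVPD. Now for case B. C10 and C13 of case B trade places: C10 is on the side of O12 at the outset, C13 at the finish, and at the top C10 and C13 of case B straddle the carbonyl plane and lean toward O12. The dihedral angle O12-C8-N9-C10 of case B is about 5° at the outset, 66° at the top and about 180° at the finish; at the outset the torsion angle O12-C8-N9-C13 of case B is about 180°, at the top -61°, at the finish about -5°. At the outset C8-N9 of case B is 1.35 Å, at the top 1.43 Å, at the finish 1.35 Å, and the angle sum at N9 of case B goes from 360° at the outset to about 335° at the top and to 360° at the finish. At the top C8-C14 of case B comes to 1.51 Å; it is 1.52 Å at the outset and 1.52 Å at the finish. C8-C14 of case B turns as well on the way: the torsion N9-C8-C14-Cl11 of case B is about 80° at the outset, -62° at the top and about -75° at the finish. Counting starts at the starting minimum, in gas-phase electronic energy. Reading off the tops, I get a 13.2 kcal/mol barrier for case A and a barrier of 19.3 kcal/mol for case B. Each barrier comes from one starting conformer only. The end of case A lies at 0.1 kcal/mol against the start, which counts as level; the end minus the start of case B is 0.7 kcal/mol, too little to call one the lower. Case B has the higher barrier, 6.1 kcal/mol above that of case A. Set the drawings side by side again: a bridged ring system and a pyridine ring on one axis, a fused five-membered ring and a chloromethyl group on the other. The molecules differ in more than the groups next to the axis. I will read the gap as a figure for these whole molecules, pyrazole and pyrimidine included. Each molecule has one computed transition state here, and more may exist.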